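In the step `[H]/N=[C:8]1/C[CH:4]1[OH:5].O=[C:2]=[O:9]>>[H]/N=[C:8](/C[CH:4]=[O:5])[C:2](=O)[OH:9]`, the bonds C2-C8 and O9-H5 have to be made and the bonds C8-C4 and O5-H5 have to be broken: what does the barrier of this step come to, and what margin goes with a further step of its class?

The class of this step gathers steps that start from two molecules, drawn from a public data set and recomputed at one level, in each of which, as here, a carbon-carbon bond forms, a hydrogen-oxygen bond forms, a carbon-carbon bond breaks, a hydrogen-oxygen bond breaks, a carbon-oxygen single bond becomes a double bond and a carbon-oxygen double bond becomes a single bond. In the steps of one class the same bonds change and the same ones share an atom; the members have at most 10 non-hydrogen atoms.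

The molecule `[H]/N=[C:8]1/C[CH:4]1[OH:5]` is a three-membered carbon ring built from C8, C4 and an unlabelled methylene carbon. C8 carries a doubly bound imine nitrogen with its hydrogen, and C4 carries one hydrogen and the hydroxyl group made up of O5 and H5. The other molecule, `O=[C:2]=[O:9]`, is carbon dioxide, with C2 in the centre, double-bonded to O9 and to an unlabelled oxygen. The new bond C2-C8 joins this central carbon to the imine carbon of the ring, and the new bond O9-H5 puts the hydroxyl hydrogen on an oxygen of carbon dioxide. C8-C4 is a bond of the three-membered ring, so the ring opens when it breaks. C4-O5 rises to a double bond, and C2-O9 drops to a single bond. At the saddle point the reacting atoms C2, C8, C4, O5, H5 and O9 form a ring of six atoms. The product `[H]/N=[C:8](/C[CH:4]=[O:5])[C:2](=O)[OH:9]` is an open chain: C8 now bears a carboxylic acid group through C2, with the former H5 on O9, and C4 is the carbon of an aldehyde group.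

The two barriers are taken from the separated molecules; one level serves throughout, B3LYP-D3(BJ)/def2-SVP, for geometries and harmonic frequencies too; free energies are for ideal gases at 1 atm each, 298.15 K; in this class two molecules meet at the saddle point. The Gibbs free energy of activation is the electronic barrier plus the changes in zero-point energy and thermal enthalpy, plus the entropy term, which is minus the temperature times the change in entropy. This step's barrier is 32.8 kcal/mol in electronic energy and 42.6 kcal/mol in free energy: a correction of +9.8 kcal/mol. At the saddle point the two partners travel and tumble as one body; the free motion that is lost shows in the entropy term, +11.5 kcal/mol by itself. 109 steps counted for the class: a median correction of +10.8 kcal/mol, four in five between +9.4 kcal/mol and +12.7 kcal/mol; this step's correction lies inside that range. With only the electronic barrier of a further step in hand: add 10.8 kcal/mol, keep 1.9 kcal/mol as margin; at least four of five counted steps lay inside. Applied here the rule yields 43.6 kcal/mol, the calculation 42.6 kcal/mol; that leaves 1.0 kcal/mol, which is inside the margin. On the same geometries the more reliable ωB97M-V/def2-TZVP gives this step an electronic barrier of 43.5 kcal/mol.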